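How high is the barrier when one aromatic ring has to swing past its neighbour? Before any figure, go to the drawings and read them with me.

Here is case A: `CC(C)(C)c1cc(NC(=O)NCc2ccccc2Sc2ccc3n[n:5][c:8](-[c:2]4[c:4]([S:6][CH3:1])ccc[cH:7]4)[n:3]3c2)n(-c2cccc(O)c2)n1`. Its far end carries a urea, a pyrazole ring with a tertiary butyl group and a hydroxyphenyl ring, and a benzyl group runs from that urea through a sulfur link to a pyridine ring. Leave all that aside and put your eye on the bond C2-C8. Here is case B: `Cc1nc[c:10]([S:16]c2nccn2C)[c:11](-[c:14]2[c:12]([OH:17])ccc[cH:15]2)[n:9]1`. It holds three rings: a pyrimidine ring with a methyl group between its nitrogens, a benzene ring, and a methylimidazole ring hung on a sulfur link. Your eye belongs on the bond C11-C14, which joins the first two.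

The step, each time, is a biaryl-type turn through the plane. Start with what the two share: a benzene ring at one end of the axis, a ring holding nitrogen at the other, and a sulfur on an atom beside the axis. Now take what sets them apart. In case A the nitrogen ring has five members, is fused to the pyridine ring, and the sulfur sits on the benzene side. In case B the nitrogen ring has six members, stands unfused, and the sulfur sits on the nitrogen side.

A neural network potential named OrbMol v2 supplied geometries and energies. Begin with case A, and watch the two edges of the axis. Next to the axis of case A, C4 bears a sulfur substituent, C7 bears a hydrogen, N3 belongs to a fused ring and N5 is bare. Going through the plane brings C4 of case A past N5 and C7 past N3. Where does the turn take the rings? The angle between the two ring planes of case A goes from about 55° before the turn to 4° in the transition structure and to about 40° after the turn. The group joined through S6-C4 of case A turns as well. That group is a single methyl on sulfur. On the edge where C4 of case A faces N5, the closest contact at the saddle point is H1···N5 at 2.53 Å. The potential aims to copy ωB97M-V/def2-TZVPD.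

Now go to case B and read its edges the same way. Around C11-C14 of case B, N9 is bare, C10 bears a sulfur substituent, C15 bears a hydrogen and C12 bears a hydroxy group. In the flat form of case B C10 lines up with C15, and N9 with C12. And where do these rings go? Before the turn the twist of one ring against the other of case B is about 35°, at the transition state 6°, after the turn about 35°. C10-S16 of case B turns as well on the way, and a turn about C12-O17 of case B comes with the motion. On the edge where C10 of case B faces C15, the closest contact at the saddle point is S16···H15 at 2.37 Å.

Barriers start from the starting form, in gas-phase electronic energy. The calculation yields a 9.3 kcal/mol barrier for case A and a climb of 3.7 kcal/mol to the saddle point for case B. One starting conformer of each molecule was followed. The second minimum of case A sits 5.9 kcal/mol above the first, and the second minimum of case B sits 2.4 kcal/mol above the first. Each molecule has a single located transition state here, and more may exist. Which climb is the taller? Case A has the higher barrier, 5.6 kcal/mol above that of case B. Look again at the two drawings, ring by ring and group by group. These are different molecules, so a gap in barrier need not come from the axis alone.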